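`Brc1ccc(/[CH:7]=[S+:6]/[O-:1])cc1.C[C:4]#[C:9]Br>>C[C:4]1=[C:9](Br)[C@H:7](c2ccc(Br)cc2)[S:6][O:1]1`

`CC(C)/[CH:7]=[S+:6]/[O-:1].C[C:4]#[C:9]Br>>CC(C)[C@@H:7]1[S:6][O:1][C:4](C)=[C:9]1Br`

As drawn, from left to right, either reaction is a 1,3-dipolar cycloaddition of a sulfine (a thiocarbonyl oxide) to an alkyne.

Swap one group and you pass from one drawing to the other: the 4-bromophenyl member has a 4-bromophenyl ring on C7, and the isopropyl member has an isopropyl group on that same carbon. Everything else is shared. In each sulfine, C7 also bears one hydrogen and is double-bonded to S6, and S6 carries O1, with a formal positive charge on S6 and a formal negative charge on O1. The alkyne partner is the same molecule in both members: a methyl group on C4, a bromine atom on C9, and a triple bond between those two carbons. Two bonds form, C7-C9 and O1-C4, and no atom leaves either molecule. C7-S6 drops to a single bond, and C9-C4 ends up as a double bond. The varied group sits directly on a reacting atom: C7 is one end of the C7-C9 bond. The bromine of the 4-bromophenyl ring stands para to the ring carbon joined to C7. Each product is a five-membered ring of O1, S6, C7, C9 and C4, with the methyl group on C4, a bromine atom on C9 and no formal charges.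

Each structure is optimised at B3LYP-D3(BJ)/def2-SVP, and the harmonic frequencies are computed on it at the same level; no lower barrier is named where the two lie within 1.0 kcal/mol; the numbers compared are barriers at B3LYP-D3(BJ)/def2-SVP in the gas phase; both members' barriers are counted from the separated molecules; a zero-point-corrected energy holds the electronic energy and the zero-point energy of the harmonic vibrations. The barriers in electronic energy are 8.3 kcal/mol for the 4-bromophenyl member and 9.5 kcal/mol for the isopropyl member: the two lie 1.2 kcal/mol apart, and the 4-bromophenyl member has the lower barrier. The 4-bromophenyl member comes to a barrier of 9.3 kcal/mol in the zero-point-corrected energy, the isopropyl member to one of 10.5 kcal/mol; between the two lies a gap of 1.2 kcal/mol, the 4-bromophenyl member being the lower. From electronic energy to the zero-point-corrected energy the 4-bromophenyl member's barrier moves by +1.0 kcal/mol and the isopropyl member's by +1.0 kcal/mol; the gap, the isopropyl member's barrier less the 4-bromophenyl member's, stays at +1.2 kcal/mol: unchanged to the tenth. Among 562 counted pairs that 457 reactions of the class form, a single barrier moves by a median of 1.0 kcal/mol, the gap of a pair by a median of 0.1 kcal/mol, signs left aside; eight of ten gaps stay within 0.3 kcal/mol; 276 of the pairs have a gap that is called in electronic energy: in the zero-point-corrected energy the order is kept in 256 of these, turned round in none and too close to call in 20; this pair is one of those counted. As for a further pair of this class, the gap in the zero-point-corrected energy is usually found within 0.3 kcal/mol of the gap in electronic energy; against a gap's 0.1 kcal/mol, a barrier's own median move is 1.0 kcal/mol: twice as much or more; how true the harmonic treatment is lies outside these numbers. With 0.0 kcal/mol, the move of this pair's gap lies within the allowance of 0.3 kcal/mol; and the order stands: the lower barrier is the 4-bromophenyl member's in electronic energy and in the zero-point-corrected energy.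

How often such an estimate holds was counted on some computed cases of the class; for further cases it may hold less often.

Oxidised sulfur needs a larger basis than def2-SVP. With the geometries unchanged, a better level, ωB97M-V/def2-TZVP, gives electronic barriers of 17.8 kcal/mol for the 4-bromophenyl member and 20.1 kcal/mol for the isopropyl member.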